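`C[C:9]1(C)[O:4][CH:2]=[C:7]1C(=O)C(F)(F)F>>C[C:9](C)=[C:7](C(=O)C(F)(F)F)[CH:2]=[O:4]`

`CC[C:7]1=[CH:2][O:4][C:9]1(C)C>>CC[C:7]([CH:2]=[O:4])=[C:9](C)C`

One class holds both reactions shown: taken from left to right as drawn, either one is a four-electron ring opening of a 2H-oxete.

The trifluoroacetyl member and the ethyl member share one core on the left-hand side: a four-membered ring of one oxygen and three carbons. In ring order the atoms are O4, C2, C7 and C9. C2 carries one hydrogen and C9 carries two methyl groups. On the right-hand side of each reaction the ring is gone and an open chain stands in its place, with C2 as an aldehyde carbon and C9 as the end of an alkene, bearing its two methyl groups. In both reactions the O4-C9 bond breaks, the O4-C2 bond rises to a double bond, the C7-C9 bond rises to a double bond, and the C2-C7 bond drops to a single bond. The one group that is changed sits on C7, an atom whose bonds change, on the left-hand side and on the right-hand side alike. In the trifluoroacetyl member C7 carries the trifluoroacetyl group, joined through its carbonyl carbon; in the ethyl member C7 carries the ethyl group, joined through its methylene carbon.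

The same structures, those optimised in the gas phase, are used in both media; either member's reaction energy is a difference between the reactant and the product, each at its lowest located minimum: right-hand side less left-hand side; a difference of 1.0 kcal/mol or less is too close to call; above that, the lower reaction energy is the more negative or less positive one; the level B3LYP-D3(BJ)/def2-SVP and electronic energy are common to the four reaction energies.

The reaction energies in the gas phase are -13.3 kcal/mol (the trifluoroacetyl member) and -23.0 kcal/mol (the ethyl member): the ethyl member is lower in reaction energy by 9.7 kcal/mol.

In a conductor-like polarizable continuum model of toluene the reaction energy of the trifluoroacetyl member is -13.4 kcal/mol and that of the ethyl member -23.4 kcal/mol; the ethyl member's reaction energy is the lower of the two, by 10.0 kcal/mol.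

Subtracting the trifluoroacetyl member's reaction energy from the ethyl member's gives the energy of a formal exchange: the ethyl member's reaction forwards, the trifluoroacetyl member's backwards.

The shifts from the gas phase to the conductor-like model of toluene are -0.1 kcal/mol (the trifluoroacetyl member) and -0.4 kcal/mol (the ethyl member); the difference was -9.7 kcal/mol and becomes -10.0 kcal/mol: a change of 0.3 kcal/mol.

Within the class (368 counted pairs from 264 reactions), this change of medium shifts a reaction energy by 0.5 kcal/mol and the difference within a pair by 0.3 kcal/mol, median sizes; in eight pairs out of ten the difference changes by at most 0.6 kcal/mol; of 303 pairs with a lower member in the gas phase, that member is still the lower in the conductor-like model of toluene in 295, the other one in none, and the call is too close in 8; this pair was itself counted.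

On a further pair from this class, estimate the difference in the conductor-like model of toluene by the one in the gas phase; eight times out of ten the two lie within 0.6 kcal/mol; the lower member stays the lower in 295 of 303 pairs that can be ranked; for a single reaction energy the median shift is 0.5 kcal/mol, above the difference's 0.3 kcal/mol yet under two times that; agreement between the two settings is counted; the accuracy of the continuum model is a separate matter.

The rule, applied to this pair, misses by 0.3 kcal/mol, within the 0.6 kcal/mol allowed; the ranking is the same both times: the ethyl member lies lower in the gas phase and in the conductor-like model of toluene.

How often such an estimate holds was counted on some computed cases of the class; for further cases it may hold less often.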